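The question: which bonds change in the step below, how high is its barrier, and where on the path does its transition state lie?

The step is `C[Si](C)(C)[C:1]1=[CH:8][O:6][C@@H:4]1C>>C[Si](C)(C)/[C:1](=[CH:4]\C)[CH:8]=[O:6]`. On the left a trimethylsilyl group sits on C1, and a methyl group sits on C4, which also carries one hydrogen. C8, the other neighbour of C1, carries one hydrogen and no other group. O6 carries no group at all; it links C8 to C4. The reactant `C[C@H:4]1[O:6][CH:8]=[C:1]1[Si](C)(C)C` holds a four-membered ring. That ring is made of one double bond, C8-C1, and three single bonds, C1-C4, O6-C4 and O6-C8. All four bonds of the ring are bonds that change.

On the right, `C/[CH:4]=[C:1](/[CH:8]=[O:6])[Si](C)(C)C` is an open chain. The silyl group is still on C1 and the methyl group is still on C4, while C8 and O6 now make up an aldehyde group. C1 is doubly bonded to C4, and this double bond is drawn with the methyl group on the same side as the silyl group.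

Setting the two sides against each other gives the list of changes. O6-C4 breaks. C8-C1 drops to a single bond. C1-C4 rises to a double bond. O6-C8 rises to a double bond. No pair of atoms that was unbonded on the left is bonded on the right, and no hydrogen changes its atom.

The step drawn here, read from left to right, is a four-electron ring opening of a 2H-oxete.

Three things remain open. How high is the barrier? Where on the path does the transition state lie? How far has the breaking bond come at that place?

For the answer, energies are given in electronic energy at B3LYP-D3(BJ)/def2-SVP in the gas phase, unless something else is named, and a barrier is counted from the minimum at the reactant end of the path. For the bonds, charges are IAO charges and bond orders are Wiberg bond orders in the IAO basis.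

The pair of atoms to watch on the climb is O6 and C4. At 28% of the stretch of the path in which the bonds change the electronic energy at B3LYP-D3(BJ)/def2-SVP in the gas phase is 18.0 kcal/mol above the minimum at the reactant end of the path, with O6-C4 at 1.81 Å (bond order 0.72).

Next comes the top of the climb. The calculation places the saddle point at a barrier of 22.8 kcal/mol in electronic energy above the minimum at the reactant end of the path at B3LYP-D3(BJ)/def2-SVP in the gas phase. Beside it stands a barrier of 25.7 kcal/mol in electronic energy above the minimum at the reactant end of the path at ωB97M-V/def2-TZVP//B3LYP-D3(BJ)/def2-SVP in the gas phase.

Now the place of that saddle point on the path. The transition state comes at 53% of the stretch of the path in which the bonds change. Judged by how far the bond changes have come, the transition state is central. As for the breaking bond, O6-C4 reaches half of its change at 53% of the stretch of the path in which the bonds change. Over the whole profile, the path has a single stage.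

On the other side of the saddle point, the pair to look at is again O6 and C4. At 97% of the stretch of the path in which the bonds change the electronic energy at B3LYP-D3(BJ)/def2-SVP in the gas phase is 10.2 kcal/mol above the minimum at the reactant end of the path, with O6-C4 at 2.32 Å (bond order 0.13). At 97% of that stretch the path is not yet at its end: the energy there lies 31.4 kcal/mol above the minimum at the product end of the path. The step has a reaction energy in electronic energy between the minima at the two ends of the path at B3LYP-D3(BJ)/def2-SVP in the gas phase that comes to -21.2 kcal/mol.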